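`CC(=O)c1ccc([S@@:9](=O)[O:7][CH2:3][CH:5]=[CH2:8])cc1>>CC(=O)c1ccc([S:9](=O)([CH2:8][CH:5]=[CH2:3])=[O:7])cc1`

`COC(=O)c1ccc([S@@:9](=O)[O:7][CH2:3][CH:5]=[CH2:8])cc1>>COC(=O)c1ccc([S:9](=O)([CH2:8][CH:5]=[CH2:3])=[O:7])cc1`

As drawn, from left to right, either reaction is a [2,3] rearrangement of an allyl sulfinate to an allyl sulfone.

The single change between the two structures is one group on the benzene ring: the 4-acetylphenyl member carries an acetyl group there, a methyl ketone, and the 4-(methoxycarbonyl)phenyl member carries a methoxycarbonyl group, a methyl ester. In each member this group stands para to the ring carbon bonded to S9, so the aryl ring sits directly on an atom that gains a bond, while the changed group lies across the ring and takes part in no bond change as drawn. Each starting material is a sulfinate ester. S9 holds the aryl ring, one doubly bonded oxygen and O7, and O7 carries an allyl chain: C3 is the methylene on oxygen, C5 the middle carbon, and C8 the end of the alkene.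

The same bonds change in both members. The new bond C8-S9 forms and C3-O7 breaks. C8-C5 drops to a single bond, C5-C3 rises to a double bond, and O7-S9 rises to a double bond. At the transition state the reacting atoms S9, O7, C3, C5 and C8 form a ring of five atoms. Each product is an aryl allyl sulfone: S9 holds the aryl ring, two doubly bonded oxygens and the allyl group, now bound through C8.

Both levels use one set of geometries, optimised at B3LYP-D3(BJ)/def2-SVP; two barriers that lie 1.0 kcal/mol or less apart count as too close to call; electronic energy and the gas phase apply to every barrier here; either member's barrier starts from the reactant at its lowest located minimum. At M06-2X/def2-TZVP the calculation gives 35.8 kcal/mol for the 4-acetylphenyl member and 37.3 kcal/mol for the 4-(methoxycarbonyl)phenyl member: the two lie 1.5 kcal/mol apart, and the 4-acetylphenyl member has the lower barrier. The 4-acetylphenyl member's barrier stands at 34.7 kcal/mol and the 4-(methoxycarbonyl)phenyl member's at 36.2 kcal/mol at ωB97M-V/def2-TZVP: the 4-acetylphenyl member has the lower barrier, by 1.5 kcal/mol. Going from M06-2X/def2-TZVP to ωB97M-V/def2-TZVP, the barrier of the 4-acetylphenyl member moves by -1.1 kcal/mol, that of the 4-(methoxycarbonyl)phenyl member by -1.1 kcal/mol; the gap, the 4-(methoxycarbonyl)phenyl member's barrier less the 4-acetylphenyl member's, stays at +1.5 kcal/mol: unchanged to the tenth. For the 69 pairs counted in this class, which 54 reactions make up, the same change of level moves a barrier by 1.3 kcal/mol in the median and a pair's gap by 0.2 kcal/mol, sizes without sign; eight of ten gaps move by 0.5 kcal/mol or less; taken over the 46 pairs whose gap is called at M06-2X/def2-TZVP: the same order at ωB97M-V/def2-TZVP in 40, the other order in none, too close to call in 6; the class's count takes in this pair too. When a further pair of the class is taken up, what the gap is at M06-2X/def2-TZVP serves as the estimate at ωB97M-V/def2-TZVP, and eight of ten stay within 0.5 kcal/mol of that; a single barrier is another matter: its median move, 1.3 kcal/mol, is at least twice the gap's, 0.2 kcal/mol; how true either level is lies outside these numbers. For this pair the gap's move is 0.0 kcal/mol: within the 0.5 kcal/mol that covers eight cases of ten; the 4-acetylphenyl member has the lower barrier at M06-2X/def2-TZVP and at ωB97M-V/def2-TZVP alike: the order holds.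

How often such an estimate holds was counted on some computed cases of the class; for further cases it may hold less often.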